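We begin with what the forecaster could see: the two structures, the bonds that change, the level, the medium and the question asked. What it could not see is any number from the calculation. So let us put the same drawing on the board. The step reads `[N-:9]=[N+:6]=[O:1].CC(C)O[C:2]1=[CH:8]CCCC1>>CC(C)O[C@:2]12CCCC[C@H:8]1[O:1][N:6]=[N:9]2`. The step drawn here, read from left to right, is a 1,3-dipolar cycloaddition of nitrous oxide to an alkene. Partner A is `[N-:9]=[N+:6]=[O:1]`, which bears O1, N6 and N9, and partner B is `CC(C)O[C:2]1=[CH:8]CCCC1`, which bears C2 and C8.

Let us read the drawing slowly. C2 carries the isopropoxy oxygen and sits in a six-membered ring. C8 is its neighbour in that ring and carries one hydrogen. O1-C8 forms and N9-C2 forms, and these two new bonds close a five-membered ring of O1, N6, N9, C2 and C8. C8-C2 drops to a single bond, and O1-N6 drops to a single bond.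

Now we follow the forecaster from these structures. The forecaster reasoned that this stable, linear, weakly polarizable molecule would be a sluggish partner. It argued that bending it while two bonds form would cost a lot. The forecaster thought that the isopropoxy group would make the alkene electron-rich. It expected donation from the alkene into the low empty orbital of the dipole, concentrated on C8. The forecaster concluded that the pairing drawn here would be mismatched, with the nucleophilic end of the dipole meeting the nucleophilic carbon. That mismatch should add to the cost of bending. The forecaster inferred that neither forming bond would gain a strong head start. It expected both to be still long at the saddle point, with O1-C8 the longer of the two. It pictured a central transition state.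

So much for the reasoning on the board; let us turn to the calculation. Energies are given in electronic energy at ωB97M-V/def2-TZVP//B3LYP-D3(BJ)/def2-SVP in the gas phase and a barrier is counted from the complex of the two partners, unless something else is named.

What does the reshaping cost? The electronic distortion energy of partner A at B3LYP-D3(BJ)/def2-SVP in the gas phase, 41.7 kcal/mol, is larger than that of partner B, 13.7 kcal/mol. Against that bill the calculation sets an electronic interaction energy of -27.7 kcal/mol between the two distorted partners at the transition state at B3LYP-D3(BJ)/def2-SVP in the gas phase. For the climb itself it offers a barrier of 27.8 kcal/mol in electronic energy above the separated molecules at B3LYP-D3(BJ)/def2-SVP in the gas phase. Our working figure from the calculation is a barrier of 37.8 kcal/mol in electronic energy above the complex of the two partners at ωB97M-V/def2-TZVP//B3LYP-D3(BJ)/def2-SVP in the gas phase. The blind forecast of 31.0 kcal/mol for the barrier in electronic energy above the complex of the two partners at ωB97M-V/def2-TZVP//B3LYP-D3(BJ)/def2-SVP in the gas phase turned out 6.8 kcal/mol too low. The path runs in one stage, and it closes with a -7.1 kcal/mol reaction energy in electronic energy between the minima at the two ends of the path at ωB97M-V/def2-TZVP//B3LYP-D3(BJ)/def2-SVP in the gas phase.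

Now we look at the two new bonds, one at a time. The finished ring has O1-C8 at 1.44 Å at the product end of the path, and the optimised saddle point has O1-C8 at 2.05 Å at the transition state. The forecast of 2.20 Å for O1-C8 turned out 0.15 Å too long, which counts as a hit. On the nitrogen side the finished ring has N9-C2 at 1.50 Å at the product end of the path, and the computed saddle point has N9-C2 at 2.06 Å at the transition state. The forecast of 2.15 Å for N9-C2 turned out 0.09 Å too long, which counts as a hit.

Lengths alone leave us asking how far the electrons have moved, so we need one more measure. Here by bond order is meant the Wiberg bond order in the IAO basis, by charge the IAO charge, at B3LYP-D3(BJ)/def2-SVP. We start with the two bonds being made. The bond order of O1-C8 at the transition state, 0.36, and that of N9-C2, 0.40, are about the same. The bonds that the partners bring with them stand at an O1-N6 bond order of 1.34 at the transition state, a C8-C2 bond order of 1.35 and an N9-N6 bond order of 2.06. How far has each new bond come? O1-C8 has covered 39% of the way to its product bond order, and N9-C2 has covered 43% of the way to its product bond order. The computed structure has a synchronicity of 0.94 at the transition state. The two forming bonds have made 41% of their change in bond order on average at the transition state. As for where the saddle point stands along the path, the blind forecast that the transition state would be central holds: the saddle point is central.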